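Two bonds are at stake in `C[C:8]#[C:1][C@@H:5](c1cccc(Cl)c1)[O:7][CH:4]=[CH2:6]>>C[C:8]([CH2:6][CH:4]=[O:7])=[C:1]=[CH:5]c1cccc(Cl)c1`: C6-C8 forms and O7-C5 breaks. Take the left side as you would on the board. C8 carries the methyl group and is joined by a triple bond to C1. C1 is bonded to C5, and C5 holds a hydrogen, the meta-chlorophenyl ring and O7. O7 is bonded to C4, and C4 is joined by a double bond to C6, a methylene end. Now take the right side. C8 carries its methyl group and C6, and C6 is bonded to C4, an aldehyde carbon with O7 as its oxygen. C8, C1 and C5 are joined by two double bonds in a row, and C5 keeps its hydrogen and its ring.

The two drawings differ at other bonds as well. C4-O7 rises to a double bond, and C6-C4 drops to a single bond. C5-C1 rises to a double bond. C1-C8 is drawn triple on the left and double on the right. Count along the chain C6, C4, O7, C5, C1, C8 and you have the six atoms of the ring that the reacting atoms form at the transition state.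

As drawn, from left to right, this step is a propargyl Claisen-type [3,3]-sigmatropic rearrangement to an allene. In the computed transition state, the group on the carbon losing its bond to oxygen is pseudo-equatorial: seen along the breaking bond, it lies farther than that carbon's hydrogen from the carbon beyond the oxygen; the pseudo-axial arrangement was not computed, so this barrier is that of the pseudo-equatorial arrangement alone and is not shown to be the reaction's lowest.

The drawings leave open how high the climb is, where its top lies, and in what sequence C6-C8 and O7-C5 change. You need two conventions for the numbers. For the bonds, the bond orders are of Wiberg's kind, in the IAO basis. For the energies, barriers are counted from the minimum at the reactant end of the path; unless something else is named they are given in electronic energy, in the gas phase, at B3LYP-D3(BJ)/def2-SVP.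

Now walk along the path from the reactant end, with your eye on C6-C8 and O7-C5: 24% into the stretch of the path in which the bonds change, the electronic energy at B3LYP-D3(BJ)/def2-SVP in the gas phase stands at 21.8 kcal/mol above the minimum at the reactant end of the path; C6-C8 is 2.59 Å long (bond order 0.10), O7-C5 is 1.77 Å long (0.60).

Where does the transition state lie? The transition state comes at 37% of the stretch of the path in which the bonds change. How high is that point? The calculation gives a barrier in electronic energy above the minimum at the reactant end of the path at B3LYP-D3(BJ)/def2-SVP in the gas phase that comes to 23.9 kcal/mol. Beside it stands a barrier in electronic energy above the minimum at the reactant end of the path at ωB97M-V/def2-TZVP//B3LYP-D3(BJ)/def2-SVP in the gas phase that comes to 30.2 kcal/mol.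

Do C6-C8 and O7-C5 change together, or one after the other? Along the path C6-C8 lags behind O7-C5. Put in figures, O7-C5 reaches half of its change at 33% of the stretch of the path in which the bonds change, and C6-C8 reaches half of its change at 59% of that stretch. Along the path the bonds change in one stage. And how far have C6-C8 and O7-C5 come at the transition state, taken by bond order? The two forming and breaking bonds have made 39% of their change in bond order at the transition state, on average: by that measure (under 40% early, over 60% late) it is early; where it lies on the way, in per cent of the stretch, is another measure.

Look again at C6-C8 and O7-C5: 99% into the stretch of the path in which the bonds change, the electronic energy at B3LYP-D3(BJ)/def2-SVP in the gas phase stands at 9.5 kcal/mol below the minimum at the reactant end of the path; C6-C8 is 1.59 Å long (bond order 0.91), O7-C5 is 2.42 Å long (0.03). The point at 99% of that stretch is not the path's end: its energy stands 14.6 kcal/mol above the minimum at the product end of the path. The step comes out with a -24.1 kcal/mol reaction energy in electronic energy between the minima at the two ends of the path at B3LYP-D3(BJ)/def2-SVP in the gas phase.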